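`C[N:5]([C:1](C1CC1)=[O:6])[Si:4](C)(C)C>>C/[N:5]=[C:1](\C1CC1)[O:6][Si:4](C)(C)C`

`C[N:5]([CH:1]=[O:6])[Si:4](C)(C)C>>C/[N:5]=[CH:1]/[O:6][Si:4](C)(C)C`

As drawn, from left to right, either reaction is a 1,3-shift of a silyl group from nitrogen to oxygen.

Same in both reactions: a tertiary amide core, with N5 bound to a methyl group, to the silicon Si4 of a trimethylsilyl group and to the carbonyl carbon C1, and with O6 doubly bonded to C1. The reacting atoms are the same four, Si4, N5, C1 and O6, and the change is the same too: Si4-O6 forms and Si4-N5 breaks, so the silyl group ends up on oxygen. In the same step N5-C1 rises to a double bond and C1-O6 drops to a single bond. The three methyl groups on Si4 and the methyl group on N5 are bystanders in the drawing. The one thing changed is the group on C1: the cyclopropyl member has a three-membered carbon ring there, joined through one ring carbon, and the hydrogen member has a hydrogen atom, which makes its reactant a formamide. That group sits on C1 itself, an atom that keeps its three neighbours; N5 and O6, the atoms that exchange the silyl group, are directly bonded to C1. Each product is a silyl imidate, with N5 bound to its methyl group and C1, and O6 bound to Si4 and C1.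

Two barriers that lie 1.0 kcal/mol or less apart count as too close to call; either member's barrier starts from the reactant at its lowest located minimum; all barriers here are electronic energies from one level, B3LYP-D3(BJ)/def2-SVP; no structure is optimised anew in the solvent model: the geometries are the gas-phase ones.

For the cyclopropyl member the barrier in the gas phase is 17.2 kcal/mol, for the hydrogen member it is 21.4 kcal/mol; the cyclopropyl member's is the lower by 4.2 kcal/mol.

In a conductor-like polarizable continuum model of acetonitrile, the cyclopropyl member has a barrier of 18.2 kcal/mol and the hydrogen member one of 22.6 kcal/mol: the cyclopropyl member has the lower barrier, by 4.4 kcal/mol.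

Between the gas phase and the conductor-like model of acetonitrile the two barriers move by +1.0 kcal/mol (the cyclopropyl member) and +1.2 kcal/mol (the hydrogen member); the hydrogen member's barrier less the cyclopropyl member's makes a gap of +4.2 kcal/mol before the change and of +4.4 kcal/mol after, a move of 0.2 kcal/mol.

With 244 pairs of 171 reactions of this class counted, barriers move by 0.8 kcal/mol in the median, gaps by 0.2 kcal/mol, each taken without its sign; in eight of ten pairs the gap moves by 0.5 kcal/mol at most; of the 162 pairs whose gap is called in the gas phase, the order in the conductor-like model of acetonitrile is the same in 152, the reverse in none and too close to call in 10; this pair is one of those counted.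

If a further pair of this class is in question, the estimate of the gap in the conductor-like model of acetonitrile is the gap in the gas phase, to within 0.5 kcal/mol in eight cases of ten; a single barrier is another matter: its median move, 0.8 kcal/mol, is at least twice the gap's, 0.2 kcal/mol; these numbers leave aside how near the continuum model comes to the truth.

The gap of this pair moves by 0.2 kcal/mol, which lies within the 0.5 kcal/mol that covers eight cases of ten; the order of the two holds, with the cyclopropyl member the lower in the gas phase as in the conductor-like model of acetonitrile.

How often such an estimate holds was counted on some computed cases of the class; for further cases it may hold less often.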